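I start with the ring and what hangs on it. I write the step down as drawn: `Fc1cc(F)cc([C:7]2=[C:6](C(F)(F)F)[CH2:2][N:3]=[N:9][CH2:8]2)c1>>Fc1cc(F)cc([C:7]([C:6](C(F)(F)F)=[CH2:2])=[CH2:8])c1.[N:3]#[N:9]`. The ring of the reactant has six atoms. C2 and C8 are methylene groups, and each is bonded to one atom of the nitrogen pair, C2 to N3 and C8 to N9. C6 sits next to C2 and carries the trifluoromethyl group. C7 sits next to C8 and carries the aryl ring with its two fluorine atoms. Now the bonds. C2-N3 breaks. C8-N9 breaks. The nitrogen pair leaves as dinitrogen. C2-C6 rises to a double bond, C7-C8 rises to a double bond, N3-N9 rises to a triple bond, and C6-C7 drops to a single bond.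

As drawn, from left to right, this step is a retro-Diels-Alder loss of dinitrogen from a 3,6-dihydropyridazine to a diene.

How high is the barrier of this step? Which kind of energy do I quote? From which point do I count? I fix the convention now. The level is ωB97M-V/def2-TZVP//B3LYP-D3(BJ)/def2-SVP in the gas phase and the energies are given in electronic energy, unless something else is named; a barrier is counted from the reactant at its lowest located minimum.

I begin with the bare electronic energy. The calculation places the saddle point at a barrier of 12.6 kcal/mol in electronic energy above the reactant at its lowest located minimum at ωB97M-V/def2-TZVP//B3LYP-D3(BJ)/def2-SVP in the gas phase.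

I move on to the zero-point energy. Here I write down a barrier of 10.8 kcal/mol in electronic energy with zero-point energy above the reactant at its lowest located minimum at ωB97M-V/def2-TZVP//B3LYP-D3(BJ)/def2-SVP in the gas phase. Going from electronic energy to electronic energy with zero-point energy at B3LYP-D3(BJ)/def2-SVP in the gas phase lowers the barrier, counted from the reactant at its lowest located minimum, by 1.9 kcal/mol.

The next kind of energy yields a barrier of 10.9 kcal/mol in enthalpy above the reactant at its lowest located minimum at ωB97M-V/def2-TZVP//B3LYP-D3(BJ)/def2-SVP in the gas phase.

Now free energy. With every mode treated alike, the computed value is a barrier of 10.6 kcal/mol in free energy (harmonic, 1 atm) above the reactant at its lowest located minimum at ωB97M-V/def2-TZVP//B3LYP-D3(BJ)/def2-SVP in the gas phase. Going from electronic energy to free energy (harmonic, 1 atm) at B3LYP-D3(BJ)/def2-SVP in the gas phase lowers the barrier, counted from the reactant at its lowest located minimum, by 2.0 kcal/mol.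

What about the low modes? Their separate treatment gives a barrier of 10.6 kcal/mol in free energy (low modes after Grimme, 1 atm) above the reactant at its lowest located minimum at ωB97M-V/def2-TZVP//B3LYP-D3(BJ)/def2-SVP in the gas phase.

One choice remains. A standard state fixes the pressure or concentration to which each species in a free energy is referred. I switch the reference and note a barrier of 10.6 kcal/mol in free energy (low modes after Grimme, 1 M) above the reactant at its lowest located minimum at ωB97M-V/def2-TZVP//B3LYP-D3(BJ)/def2-SVP in the gas phase.

Where does the count begin? The minimum at the reactant end of the path is a starting point of its own. I count from it and arrive at a barrier of 12.6 kcal/mol in electronic energy above the minimum at the reactant end of the path at ωB97M-V/def2-TZVP//B3LYP-D3(BJ)/def2-SVP in the gas phase.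

Where does the step lead? I record a reaction energy of -37.2 kcal/mol in electronic energy between the minima at the two ends of the path at ωB97M-V/def2-TZVP//B3LYP-D3(BJ)/def2-SVP in the gas phase. I also note a reaction energy of -31.5 kcal/mol in electronic energy between the minima at the two ends of the path at B3LYP-D3(BJ)/def2-SVP in the gas phase.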